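In `COC/[N:2]=[CH:9]/[CH:7]=[N+:4]=[N-:5]>>COC[n:2]1[cH:9][cH:7][n:4][n:5]1`, a methoxymethyl group sits on the imine nitrogen N2, and the imine carbon C9 carries one hydrogen and is joined to C7, the diazo carbon, which also carries one hydrogen. The step drawn here, read from left to right, is a ring closure of an alpha-diazoimine to a 1,2,3-triazole. The reactant is an open chain: N2 is double-bonded to C9, C9 is single-bonded to C7, and the diazo unit ends in N4, with a formal positive charge, and the terminal N5, with a formal negative charge. N2 and N5 are the two ends of this chain. The new bond is N2-N5, which closes a five-membered ring. In this ring N2-C9 and C7-N4 drop to single bonds, C9-C7 rises to a double bond, the formal charges are gone, and N2 bears three single bonds, to C9, N5 and the methoxymethyl group.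

Counted from the reactant at its lowest located minimum: electronic energies, gas phase, geometries from B3LYP-D3(BJ)/def2-SVP throughout. This step's barrier is 12.4 kcal/mol at M06-2X/def2-TZVP and 9.8 kcal/mol at ωB97M-V/def2-TZVP: it moves by -2.6 kcal/mol. Of its class 80 steps are computed alike: for them that move has a median of -2.4 kcal/mol, and eight of ten lie between -3.0 kcal/mol and -1.9 kcal/mol: this step lies inside that span. An estimate for a next step of the class computed alike: its barrier at M06-2X/def2-TZVP and the class's median on top, 0.6 kcal/mol either way, for the barrier at ωB97M-V/def2-TZVP; eight of ten or more of the counted steps bear that out. This step's own barriers, 12.4 kcal/mol at M06-2X/def2-TZVP and 9.8 kcal/mol at ωB97M-V/def2-TZVP, differ by 2.6 kcal/mol; with the median added the sum reads 10.0 kcal/mol and misses by 0.2 kcal/mol: within the allowance. This step is itself among the 80 steps counted.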